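`C[C@H:5]1[CH:9]=[C:2](C2CC2)[CH2:1][C:8](=O)[O:3]1`

A methyl group on C5 and a cyclopropyl group on C2 are the two carbon substituents that the reacting atoms carry in `C[C@H:5]1[CH:9]=[C:2](C2CC2)[CH2:1][C:8](=O)[O:3]1>>C/[CH:5]=[CH:9]/[C:2](C1CC1)=[CH2:1].O=[C:8]=[O:3]`. The step drawn here, read from left to right, is a retro-hetero-Diels-Alder loss of carbon dioxide from a 3,6-dihydro-2-pyranone to a diene.

What does the reactant look like? It is a six-membered ring of five carbons and one oxygen. Read by the labels, the ring runs C5, C9, C2, C1, C8, O3 and closes back onto C5. It holds one carbon-carbon double bond, between C2 and C9, and one ester group, made up of C8, its carbonyl oxygen and O3. The cyclopropyl group brings a second ring, of three carbons, which hangs from C2.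

What stands on each reacting atom? C5 carries one hydrogen and the methyl group, is bonded to O3, and is drawn as a stereocentre. C9 carries one hydrogen and lies between C5 and C2. C2 carries no hydrogen, only the cyclopropyl group. C1 is a methylene group with two hydrogens, placed between C2 and C8. C8 carries no hydrogen, and its carbonyl oxygen lies outside the ring.

Which bonds break? Two do, C1-C8 and C5-O3, and both are bonds of the six-membered ring. They stand on either side of the pair C8 and O3, and the bond between that pair stays in place. No new bond between separate atoms appears anywhere in the drawing.

Which bonds change their order? C1-C2 rises to a double bond. C9-C5 rises to a double bond as well. C2-C9 drops to a single bond. O3-C8 rises to a double bond.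

What comes out at the right-hand end? There are two molecules. C8 and O3 leave with the carbonyl oxygen as `O=C=O`. The four carbons C5, C9, C2 and C1 stay joined in one open chain, the diene `[CH2:1]=[C:2](/[CH:9]=[CH:5]/C)C1CC1`. In this diene the methyl group sits on C5 at one end, the cyclopropyl group is still on C2, and C1 is a methylene end.

A bond's progress is the share made of its change in Wiberg bond order from end to end of the path; the energies, electronic, in the gas phase, at B3LYP-D3(BJ)/def2-SVP, count from the minimum at the reactant end of the path. The step has a barrier of 30.5 kcal/mol and a reaction energy of +1.5 kcal/mol. The saddle point in numbers: C1-C8 1.69 Å (bond order 0.71) and C5-O3 2.27 Å (bond order 0.23).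

On the mean the two breaking bonds have come 50% of their way at the saddle point; the 409 steps of its class computed alike show a median of 53%, eight of ten between 50% and 56%: this step lies at the lower edge of that span, within a point of its end. These steps split at their median reaction energy, -0.4 kcal/mol: the half with the lower reaction energies has its saddle points at a median of 53%, the other half at 54%: within a point of each other: in this class the two halves do not part; this step is of the half with the higher reaction energies. The 87 classes computed alike, cut in three by their median reaction energies: in the most downhill third (-107.9 kcal/mol to -31.5 kcal/mol) the classes' saddle points lie at a median of 27%, in the middle third at 39%, in the third at the uphill end (-9.5 kcal/mol to +39.7 kcal/mol) at 51%; this step's class, at -0.4 kcal/mol, is of the last third; for related steps textbooks know this direction, the more downhill the earlier the saddle point, as the Hammond postulate.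

Over the steps of this step's class the bond in C1-C8's place is the further along at the saddle point in 0 of every 100, the one in C5-O3's place in 100; in 0 the two are level or no call can be made; in this step C5-O3 is the further along. Within 3 points of the median of this step's class: there lie eight of ten or more of its steps, and so much a next step of the class has to allow for.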